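`C[n:1]1[n:3][cH:7][n:2][n:5]1>>C[N-:1][N+:3]#[CH:7].[N:2]#[N:5]`

`COc1ccc(-[n:1]2[n:3][cH:7][n:2][n:5]2)cc1>>COc1ccc([N-:1][N+:3]#[CH:7])cc1.[N:2]#[N:5]`

Each of the two reactions drawn here, read from left to right, is a loss of dinitrogen from a 2-substituted tetrazole to a nitrile imine.

Same in both: a five-membered tetrazole ring, four nitrogens and one carbon. Going round it, the atoms run N1, N3, C7, N2, N5 and back to N1, and C7 carries a hydrogen. Two ring bonds break, C7-N2 and N1-N5, and the drawing has no new bond forming between separate atoms. That cuts the ring into two pieces. N2 and N5 leave as dinitrogen, with N5-N2 drawn as a triple bond. The other piece is the open chain C7, N3, N1: C7-N3 is drawn as a triple bond there, C7 keeps its hydrogen, N3 carries a formal plus charge and N1 a formal minus charge.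

The one thing changed is the group on N1. The methyl member has a methyl group there. The 4-methoxyphenyl member has a benzene ring, joined to N1 through one ring carbon, with a methoxy group on the ring carbon opposite. N1 loses a bond in the step, which puts the group directly on a reacting atom, and the methoxy group further off. The group stays on N1 in the nitrile imine product of each member.

Two barriers that lie 1.0 kcal/mol or less apart count as too close to call; no structure is optimised anew for the other kind of energy: geometries and harmonic frequencies are those of B3LYP-D3(BJ)/def2-SVP; for either member a barrier is the height above the reactant at its lowest located minimum; the numbers compared are barriers at B3LYP-D3(BJ)/def2-SVP in the gas phase; 298.15 K and 1 atm, ideal gas, are the conditions of the free energies.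

For the methyl member the barrier in electronic energy is 45.8 kcal/mol, for the 4-methoxyphenyl member it is 41.2 kcal/mol: the two lie 4.6 kcal/mol apart, and the 4-methoxyphenyl member has the lower barrier.

The methyl member comes to a barrier of 40.9 kcal/mol in free energy, the 4-methoxyphenyl member to one of 36.2 kcal/mol, a gap of 4.7 kcal/mol with the 4-methoxyphenyl member as the lower.

The change from electronic energy to free energy moves the methyl member's barrier by -4.9 kcal/mol and the 4-methoxyphenyl member's by -5.0 kcal/mol; with its sign, as the 4-methoxyphenyl member's barrier less the methyl member's, the gap reads -4.6 kcal/mol and then -4.7 kcal/mol: a move of 0.1 kcal/mol.

Taking the counted pairs of the class together, 46 pairs of 46 reactions, the median size of a barrier's move is 4.7 kcal/mol, that of a gap's move 0.2 kcal/mol; 0.6 kcal/mol or less is the move of eight gaps in ten; among the 30 pairs with a called gap in electronic energy the order is the same in free energy for 25, the other way round for none and too close to call for 5; this pair is among those counted.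

Should a further pair of this class come up, the gap in electronic energy stands for the gap in free energy, give or take 0.6 kcal/mol in eight cases of ten; the barriers themselves move at least twice as far: 4.7 kcal/mol in the median against 0.2 kcal/mol; these numbers are on the change of the kind of energy alone, not on how true the harmonic treatment is.

This pair's gap moves by 0.1 kcal/mol, within the allowance of 0.6 kcal/mol; and the order stands: the lower barrier is the 4-methoxyphenyl member's in electronic energy and in free energy.

How often such an estimate holds was counted on some computed cases of the class; for further cases it may hold less often.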